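`C[C:1]1(C)[O:8][CH:7]=[C:9]1c1cc(F)cc(F)c1>>C[C:1](C)=[C:9](c1cc(F)cc(F)c1)[CH:7]=[O:8]`

`C[C:1]1(C)[O:8][CH:7]=[C:9]1C(=O)C(F)(F)F>>C[C:1](C)=[C:9](C(=O)C(F)(F)F)[CH:7]=[O:8]`

The two reactions shown share their class: either one, taken from left to right as drawn, is a four-electron ring opening of a 2H-oxete.

The single change between the two structures is the group on C9: a 3,5-difluorophenyl ring in the 3,5-difluorophenyl member, a trifluoroacetyl group in the trifluoroacetyl member. Each left-hand side is one molecule, a four-membered ring of one oxygen and three carbons. Read round the ring: C1 carries two methyl groups and is bonded to O8, O8 is bonded to C7, C7 carries a hydrogen and is double-bonded to C9, and C9 is bonded to C1. Each right-hand side is again one molecule, with that ring opened. For both reactions alike, the O8-C1 bond breaks. C9-C1 rises to a double bond. O8-C7 rises to a double bond as well, which gives an aldehyde group on the right-hand side. C7-C9 drops to a single bond. On both sides the changed group is bonded directly to C9, one of the atoms whose bonds change. C1 and C7 are next door to the group's point of attachment. O8 stands one atom beyond them on the left-hand side, and beyond C7 alone on the right-hand side.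

Which member has the lower, that is the more negative, reaction energy is said only for differences above 1.0 kcal/mol; only the medium changes; the reaction energies stay electronic and at B3LYP-D3(BJ)/def2-SVP; in the solvent model no structure is relaxed again: reactants and products stand as optimised in the gas phase; one definition serves both members: right-hand side less left-hand side, taken between the reactant and the product, each at its lowest located minimum.

The reaction energies in the gas phase are -18.4 kcal/mol (the 3,5-difluorophenyl member) and -13.3 kcal/mol (the trifluoroacetyl member): a difference of 5.1 kcal/mol, and the 3,5-difluorophenyl member lies lower.

In a conductor-like polarizable continuum model of toluene the 3,5-difluorophenyl member shows a reaction energy of -18.5 kcal/mol, the trifluoroacetyl member one of -13.4 kcal/mol: the 3,5-difluorophenyl member is lower in reaction energy by 5.1 kcal/mol.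

On paper, the trifluoroacetyl member's reaction forwards and the 3,5-difluorophenyl member's backwards add up to an exchange, whose energy is the trifluoroacetyl member's reaction energy less the 3,5-difluorophenyl member's.

From the gas phase to the conductor-like model of toluene, -0.1 kcal/mol is the shift of the 3,5-difluorophenyl member's reaction energy and -0.1 kcal/mol that of the trifluoroacetyl member's; the difference is +5.1 kcal/mol both times: unchanged to the tenth.

In this class, where 368 pairs of 264 reactions are counted, 0.3 kcal/mol is the median size of a difference's change, 0.5 kcal/mol that of a reaction energy's shift; in eight pairs out of ten the change is 0.6 kcal/mol or less; a lower member can be named in the gas phase in 303 pairs: in the conductor-like model of toluene the same member is lower in 295, the other in none, and the call is too close in 8; this pair was itself counted.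

In the case of one more pair from this class, estimate the difference in the conductor-like model of toluene by the one in the gas phase; eight times out of ten the two lie within 0.6 kcal/mol; in 295 of the 303 ranked pairs the lower member stays the same; single reaction energies are shifted more, but less than twice as much: 0.5 kcal/mol against 0.3 kcal/mol in the median; the accuracy of the continuum model is not what these counts test.

In this pair the difference is the same to the tenth at both settings, within the rule's 0.6 kcal/mol; the 3,5-difluorophenyl member stays the lower member, in the gas phase and in the conductor-like model of toluene.

How often such an estimate holds was counted on some computed cases of the class; for further cases it may hold less often.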